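At the reactant end of the path, before any bond has started to change, the molecule is `C[Si:5](C)(C)[N:2]1CC[C@H](CC#N)[C:8]1=[O:3]`. At the product end it is `C[Si:5](C)(C)[O:3][C:8]1=[N:2]CC[C@@H]1CC#N`. The step drawn here, read from left to right, is a 1,3-shift of a silyl group from nitrogen to oxygen.

Take the reactant as drawn. Its skeleton is a five-membered lactam ring, and the same five ring atoms stand in the product. In the reactant N2 carries three substituents: the trimethylsilyl group through Si5, a ring methylene, and the carbonyl carbon C8. C8 is double-bonded to O3 and has, as its third neighbour, the ring carbon that bears one hydrogen and the cyanomethyl side chain. O3 is terminal, bonded to C8 alone. Si5 carries three methyl groups and N2. So the reacting atoms form a chain, Si5 on N2, N2 on C8, C8 on O3, with silicon at one end of it and oxygen at the other.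

Between the two ends, four bonds are touched. The Si5-O3 bond forms. The Si5-N2 bond breaks. N2-C8 rises to a double bond, and C8-O3 drops to a single bond. One bond thus forms and one breaks, and the other two change their order in the same step. In the product O3 joins C8 to the trimethylsilyl group, and N2 is bonded to the ring methylene and to C8 alone. The three methyl groups stay on Si5 at both ends. The ring carbon next to C8 keeps its hydrogen and its side chain; the methylene and the cyano group of that chain stand outside the list of changing bonds, and the configuration at this stereocentre is the same in both drawings. The product is a cyclic silyl imidate, with its carbon-nitrogen double bond inside the ring, whereas the carbon-oxygen double bond of the reactant lay outside it. The drawings settle the list of changes and leave open how far each has gone at the saddle point.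

How far a bond has come means the share that it has made of its change in Wiberg bond order between the path's two ends; energies are electronic, at B3LYP-D3(BJ)/def2-SVP, in the gas phase, counted from the minimum at the reactant end of the path. The barrier comes to 28.9 kcal/mol, the reaction energy to +8.0 kcal/mol. The saddle point has Si5-O3 at 2.03 Å (bond order 0.39) and Si5-N2 at 2.12 Å (bond order 0.41). On the mean the two forming and breaking bonds have come 51% of their way at the saddle point; the 46 steps of its class computed alike show a median of 51%, eight of ten between 48% and 55%: this step lies inside that span. Cut in two at their median reaction energy, +9.2 kcal/mol, these steps part so: the less uphill half has its saddle points at a median of 49%, the other half at 53%: in this class the bonds have come less far at the saddle points of the less uphill steps; this step is of the less uphill half. Three classes computed alike, in the order of their median reaction energies, each with that median and with the median of how far the bonds have come at its saddle points: 274 steps of the kind a retro-Diels-Alder loss of dinitrogen from a 3,6-dihydropyridazine to a diene: -31.5 kcal/mol, 38%; 415 steps of the kind a 1,3-dipolar cycloaddition of a nitrone to an alkene: -20.9 kcal/mol, 39%; this step's own class, 46 steps: +9.2 kcal/mol, 51%.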